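In `C[N-:1][N+:9]#[C:4]C(F)(F)F.Clc1cccc([C:5]#[N:3])c1>>C[n:1]1[n:9][c:4](C(F)(F)F)[n:3][c:5]1-c1cccc(Cl)c1`, the bonds to be made are C4-N3 and N1-C5, and in the same drawing the triple bonds C4-N9 and N3-C5 are each reduced to a double bond. One partner is an open chain of three heavy atoms, C4, N9 and N1, with N9 in the middle. N1 carries a formal negative charge and a methyl group. N9 carries a formal positive charge and is attached to N1 by a single bond. C4, at the other end of the chain, bears a trifluoromethyl group. The other partner is a benzonitrile, in which C5 and N3 make up the cyano group. C5 stands directly on the benzene ring, N3 is a terminal nitrogen with no substituent, and a chlorine atom sits on the ring meta to the cyano group. New in the product is a neutral triazole ring of five atoms, running N1, N9, C4, N3, C5 and closing back on N1. In that ring, N1, C4 and C5 are the three substituted positions, while N9 and N3 carry no group.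

Of this reaction's class 55 reactions are computed by us and summarised on a card (the numbers of one class's reactions, counted together); each is, as drawn, a 1,3-dipolar cycloaddition of a nitrile imine to a nitrile; all of them pair a nitrile imine with a nitrile whose cyano group stands on a saturated carbon or an aromatic ring, a cyanoformate ester, a carbamoyl cyanide, a sulfonyl cyanide, or an N,N-disubstituted cyanamide. Measured from the separated molecules, every barrier here is an electronic energy at ωB97M-V/def2-TZVP//B3LYP-D3(BJ)/def2-SVP in the gas phase. The card's barriers: median 5.7 kcal/mol; eight in ten from 2.1 kcal/mol to 8.5 kcal/mol. Tried on its own members, each left out in turn, the median of the others misses the calculated barrier by 2.3 kcal/mol on the mean; 47% of these estimates lie within two kcal/mol. For this reaction, left out of the count, the card says 5.6 kcal/mol. Computed, this reaction's barrier comes to 8.6 kcal/mol. Held against the range that eight in ten of the card's barriers fill, this barrier lies at its upper edge, within 0.1 kcal/mol of that end. The estimate missed by 3.0 kcal/mol, too low; that is larger than the card's mean error of 2.3 kcal/mol. At the saddle point, the card has C4-N3 between 1.96 Å and 2.38 Å in eight of ten reactions and estimates 2.11 Å; calculated: 2.03 Å; the card has N1-C5 between 2.14 Å and 2.70 Å in eight of ten reactions and estimates 2.34 Å; calculated: 2.50 Å. Of the two forming bonds, estimate and calculation have the same one as the longer: N1-C5.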